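Start with the drawing: `C[C:5]#[CH:1].N#CCO[BH:2]OCC#N>>C[C:5](=[CH2:1])[B:2](OCC#N)OCC#N`. C1 is the end carbon of the alkyne and carries one hydrogen. C5 is the inner carbon of the triple bond and carries a methyl group. B2 carries H2 and two oxygens. Each of these oxygens bears a methylene group that ends in a cyano group.

Two bonds form, C5-B2 and C1-H2, and one breaks, B2-H2. C5-C1, drawn triple on the left, is drawn double on the right. As drawn, from left to right, this step is a hydroboration of an alkyne by a free monomeric borane, boron and hydrogen adding to one side over four centres.

How high is the barrier of this step? From where is it counted, and what becomes of the number when the zero or the level of theory is changed? An energy needs a convention before any of this can be answered. Throughout, unless the sentence names something else, read every energy as electronic energy at ωB97M-V/def2-TZVP on geometries from B3LYP-D3(BJ)/def2-SVP in the gas phase and every barrier as measured from the separated molecules.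

So how high is the saddle point above the two molecules apart? The step has a barrier of 25.1 kcal/mol at ωB97M-V/def2-TZVP//B3LYP-D3(BJ)/def2-SVP in the gas phase, in electronic energy, above the separated molecules.

What happens when the count begins at the other end of the approach? The two partners form a complex at the reactant end of the path, and this minimum is a starting point of its own. Counted from that complex, the step has a barrier of 30.6 kcal/mol at ωB97M-V/def2-TZVP//B3LYP-D3(BJ)/def2-SVP in the gas phase, in electronic energy, above the complex of the two partners. How far apart do the two zeros lie on the geometries' own level? Counted from the complex of the two partners the barrier in electronic energy at B3LYP-D3(BJ)/def2-SVP in the gas phase is 7.2 kcal/mol higher than counted from the separated molecules. The depth of the complex is no sharp number here: in a double-zeta basis close partners borrow each other's basis functions, and that lowers both the complex and the transition state by a few kcal/mol against the separated molecules.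

Now the zero stays at the separated molecules, the structures stay as they are, and only the level changes. What does each level give? On the geometries optimised at B3LYP-D3(BJ)/def2-SVP, the saddle point's and those of the minima on both sides, the barrier in electronic energy above the separated molecules in the gas phase comes to 22.7 kcal/mol at B3LYP-D3(BJ)/def2-SVP, 30.9 kcal/mol at B3LYP/6-31G(d), 23.7 kcal/mol at B3LYP-D3(BJ)/6-31G(d), 24.7 kcal/mol at ωB97X-D/6-311+G(d,p) and 25.1 kcal/mol at ωB97M-V/def2-TZVP.

How far does each of these stand from the reference? With B3LYP-D3(BJ)/def2-SVP as the reference, B3LYP/6-31G(d)//B3LYP-D3(BJ)/def2-SVP gives a barrier, counted from the separated molecules, that is 8.2 kcal/mol higher, in electronic energy in the gas phase. And the next level? With B3LYP-D3(BJ)/def2-SVP as the reference, B3LYP-D3(BJ)/6-31G(d)//B3LYP-D3(BJ)/def2-SVP moves the barrier, counted from the separated molecules, by no more than 1.0 kcal/mol, in electronic energy in the gas phase: the two values count as about the same. And the one with the larger basis set named in its title? With B3LYP-D3(BJ)/def2-SVP as the reference, ωB97X-D/6-311+G(d,p)//B3LYP-D3(BJ)/def2-SVP gives a barrier, counted from the separated molecules, that is 2.0 kcal/mol higher, in electronic energy in the gas phase.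

Where does the step lead? On the right of the drawing stands `[CH2:1]=[C:5](C)[B:2](OCC#N)OCC#N`, with B2 bonded to C5 and the former H2 bonded to C1. The step has a -39.5 kcal/mol reaction energy at ωB97M-V/def2-TZVP//B3LYP-D3(BJ)/def2-SVP in the gas phase, in electronic energy, between the minima at the two ends of the path. The path shows a -41.2 kcal/mol reaction energy at B3LYP-D3(BJ)/def2-SVP in the gas phase, in electronic energy, between the minima at the two ends of the path.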